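`N#C[C:7]1=[CH:2][CH:8]=[CH:4]C1.C[CH:9]=[O:5]`

Two bonds have to be made: C7-C9 forms and C4-O5 forms. Nothing is broken outright. Inside the diene, C7-C2 drops to a single bond and C8-C4 drops to a single bond, while C2-C8 rises to a double bond. In the aldehyde, C9-O5 drops to a single bond. The whole step is `N#C[C:7]1=[CH:2][CH:8]=[CH:4]C1.C[CH:9]=[O:5]>>C[C@@H:9]1[C@@:7]2(C#N)C[C@H:4]([CH:8]=[CH:2]2)[O:5]1`.

What do the drawn structures tell? The diene `N#C[C:7]1=[CH:2][CH:8]=[CH:4]C1` is a five-membered carbon ring, and its cyano group stands on C7. The aldehyde `C[CH:9]=[O:5]` brings C9, which bears a methyl group, and O5. In the product `C[C@H:9]1[O:5][C@H:4]2[CH:8]=[CH:2][C@:7]1(C#N)C2` the oxygen bridges C4 and C9, and C7 has become a carbon with four carbon neighbours. At the saddle point the reacting atoms C7, C2, C8, C4, O5 and C9 form a ring of six atoms, and its shape is endo.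

A sceptic asks at once where these geometries come from. The saddle point and the minima on both sides of it were optimised at B3LYP-D3(BJ)/def2-SVP in the gas phase; every other level named below is a single point on those structures.

Before any energy appears, its convention has to be fixed: unless something else is named, an energy here is an electronic energy at B3LYP-D3(BJ)/def2-SVP in the gas phase, and a barrier is counted from the separated molecules.

How much does the barrier depend on the level chosen? Which way does each change of level push it, and by how much? I take the levels one by one. For the level without the correction term in its name, set against B3LYP-D3(BJ)/def2-SVP, B3LYP/def2-SVP//B3LYP-D3(BJ)/def2-SVP raises the barrier, counted from the separated molecules, by 7.5 kcal/mol, both in electronic energy in the gas phase. Next, set against B3LYP-D3(BJ)/def2-SVP, ωB97M-V/def2-TZVP//B3LYP-D3(BJ)/def2-SVP raises the barrier, counted from the separated molecules, by 2.5 kcal/mol, both in electronic energy in the gas phase. Then come two levels that share a name up to the basis set. For one of them, set against B3LYP-D3(BJ)/def2-SVP, ωB97X-D/6-311+G(d,p)//B3LYP-D3(BJ)/def2-SVP raises the barrier, counted from the separated molecules, by 4.3 kcal/mol, both in electronic energy in the gas phase. For the other, set against B3LYP-D3(BJ)/def2-SVP, ωB97X-D/def2-TZVP//B3LYP-D3(BJ)/def2-SVP raises the barrier, counted from the separated molecules, by 5.6 kcal/mol, both in electronic energy in the gas phase.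

And how high is the barrier itself in each case? Here the barrier in electronic energy above the separated molecules in the gas phase, always with the saddle point and the minima on both sides as optimised at B3LYP-D3(BJ)/def2-SVP, comes to 19.0 kcal/mol at B3LYP-D3(BJ)/def2-SVP, 26.5 kcal/mol at B3LYP/def2-SVP, 21.5 kcal/mol at ωB97M-V/def2-TZVP, 23.3 kcal/mol at ωB97X-D/6-311+G(d,p) and 24.6 kcal/mol at ωB97X-D/def2-TZVP.

What remains to be known is the energy of the product side against the starting side. The geometry's own level yields a -4.1 kcal/mol reaction energy in electronic energy between the separate, relaxed molecules of the two sides at B3LYP-D3(BJ)/def2-SVP in the gas phase. The calculation then finds a 3.1 kcal/mol reaction energy in electronic energy between the separate, relaxed molecules of the two sides at B3LYP/def2-SVP//B3LYP-D3(BJ)/def2-SVP in the gas phase. Third in the row stands a -8.5 kcal/mol reaction energy in electronic energy between the separate, relaxed molecules of the two sides at ωB97M-V/def2-TZVP//B3LYP-D3(BJ)/def2-SVP in the gas phase. After it comes a -5.8 kcal/mol reaction energy in electronic energy between the separate, relaxed molecules of the two sides at ωB97X-D/6-311+G(d,p)//B3LYP-D3(BJ)/def2-SVP in the gas phase. The row closes with a -4.7 kcal/mol reaction energy in electronic energy between the separate, relaxed molecules of the two sides at ωB97X-D/def2-TZVP//B3LYP-D3(BJ)/def2-SVP in the gas phase.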